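In `CC(C)[N+:9]([B-:5](Cl)(Cl)[CH2:2][CH:1]=[CH2:3])=[CH2:6]>>CC(C)[N:9]([B:5](Cl)Cl)[CH2:6][CH2:3][CH:1]=[CH2:2]` you have two bonds to deal with: C3-C6 has to be made and C2-B5 has to be broken. As drawn, from left to right, this step is a transfer of the allyl group from boron to the imine carbon within the adduct of an allylborane with an imine, over a ring of six, giving an aminoborane. What sits on boron in the reactant? B5 carries two chlorine atoms, the methylene carbon C2 and N9, and it bears the formal negative charge. And on nitrogen? N9 carries an isopropyl group and the formal positive charge, and it is double-bonded to C6, a methylene end. Now walk along the allyl group from boron: C2 is joined to C1, which bears one hydrogen, and C1 is double-bonded to C3, a second methylene end. Which drawn bonds change besides the two you began with? C1-C2 rises to a double bond, C1-C3 drops to a single bond, and N9-C6 drops to a single bond. What is new in the product? N9 now bears an unbranched alkenyl chain through C6, with its double bond at the C2 end, and B5 holds two chlorine atoms and N9, with both formal charges gone. On geometries from B3LYP-D3(BJ)/def2-SVP throughout: electronic energies in the gas phase, with barriers from the reactant at its lowest located minimum. Between B3LYP-D3(BJ)/def2-SVP and B3LYP-D3(BJ)/def2-TZVP this step's barrier moves by +1.8 kcal/mol: from 8.5 kcal/mol to 10.3 kcal/mol. The moves of 192 steps computed alike in its class have the median +1.4 kcal/mol; eight of ten moves range from +1.0 kcal/mol to +1.9 kcal/mol: this step lies inside that span. Take what B3LYP-D3(BJ)/def2-SVP gives for the barrier of a next step computed alike, add the class's median, and the result estimates the B3LYP-D3(BJ)/def2-TZVP barrier within an allowance of 0.5 kcal/mol: eight of ten or more of the counted steps lay inside. Taken as it is, this step's barrier at B3LYP-D3(BJ)/def2-SVP misses the one at B3LYP-D3(BJ)/def2-TZVP by 1.8 kcal/mol; the class's median added gives a sum of 9.9 kcal/mol, 0.4 kcal/mol away: within the allowance. This step belongs to the 192 steps counted.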